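`C1CCC([C:9](=[CH2:4])/[CH:11]=[CH:3]\[CH:2]=[CH:6]/[CH3:1])C1`

Notes to self, starting from the two ends of the chain. A cyclopentyl group sits on C9, right next to the methylene end C4, and a methyl group, C1, stands at the other end, on C6: `C1CCC([C:9](=[CH2:4])/[CH:11]=[CH:3]\[CH:2]=[CH:6]/[CH3:1])C1>>C1CCC(/[C:9]([CH3:4])=[CH:11]/[CH:3]=[CH:2]\[CH:6]=[CH2:1])C1`. As drawn, from left to right, this step is a [1,7]-sigmatropic hydrogen shift.

Reactant first. The chain is a conjugated triene of seven carbons, read C4, C9, C11, C3, C2, C6, C1, with double bonds at C4-C9, C3-C11 and C2-C6 and single bonds at C9-C11, C2-C3 and C1-C6. The two inner double bonds, C3-C11 and C2-C6, are both drawn cis. C4 bears two hydrogens, and its only carbon neighbour is C9. C1 bears three hydrogens, and the one that moves is called H1 here. C9 bears no hydrogen: its three neighbours are C4, C11 and a ring carbon of the cyclopentyl group. C11, C3, C2 and C6 each bear one hydrogen and no other group.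

One bond to hydrogen is traded for another: the C1-H1 bond breaks and the C4-H1 bond forms. Every double bond of the chain shifts by one position: C4-C9 drops to a single bond, C9-C11 rises to a double bond, C3-C11 drops to a single bond, C2-C3 rises to a double bond, C2-C6 drops to a single bond, and C1-C6 rises to a double bond. No bond of the cyclopentyl ring is touched.

New in the product: C4 is a methyl group on C9, C1 is a methylene end on C6, and the new double bond at C2-C3 is drawn cis.

Counted from the reactant at its lowest located minimum; in this class one molecule passes through the saddle point; all at B3LYP-D3(BJ)/def2-SVP in the gas phase, the geometries and harmonic frequencies too. The energy that vibrations keep at absolute zero, the zero-point energy, differs between starting point and saddle point: that difference is added. 19.8 kcal/mol in electronic energy, 17.5 kcal/mol with zero-point energy: a correction of -2.3 kcal/mol. Over 333 counted reactions of the class: a median of -2.6 kcal/mol, -3.0 kcal/mol to -2.2 kcal/mol for four in five. A margin of 0.4 kcal/mol around the electronic barrier less 2.6 kcal/mol took in at least four in five of these reactions: keep it for a further reaction. Here: 17.2 kcal/mol with the median correction, 17.5 kcal/mol by the calculation: 0.3 kcal/mol apart, inside the margin. On the same geometries the more reliable ωB97M-V/def2-TZVP gives this step an electronic barrier of 27.0 kcal/mol.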